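One bond to break and none to make in `CC(C)(C)[C@@:9]1(F)[CH:8]=[CH:1][C:2]1=O>>CC(C)(C)/[C:9](F)=[CH:8]\[CH:1]=[C:2]=O`: C2-C9 is the bond that goes. The drawn reactant is a four-membered ring of C9, C8, C1 and C2, with the tert-butyl group and fluorine on C9 and the carbonyl oxygen on C2. Reading across the two sides, C1-C8 drops to a single bond, while C8-C9 and C2-C1 each rise to a double bond, and the open chain ends in the ketene unit at C2.

The step drawn here, read from left to right, is an electrocyclic ring opening of a cyclobutenone to a vinylketene.

The saddle point and the minima on both sides were optimised at B3LYP-D3(BJ)/def2-SVP. Those structures stay fixed for everything below, and each other level is a single point on them. Open questions for later me: how high is the barrier to opening this ring, where does the product lie relative to the reactant, and how far do these two numbers differ from level to level?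

Unless something else is named, barriers are counted from the reactant at its lowest located minimum and given in electronic energy, in the gas phase, at B3LYP-D3(BJ)/def2-SVP. For the ring opening, the calculation has a 26.4 kcal/mol barrier above the reactant at its lowest located minimum, in electronic energy at B3LYP-D3(BJ)/def2-SVP in the gas phase. Across the whole step there is a reaction energy of -2.9 kcal/mol between the reactant and the product, each at its lowest located minimum, in electronic energy at B3LYP-D3(BJ)/def2-SVP in the gas phase.

Basis set first. Keeping the functional and its dispersion term, the next level is B3LYP-D3(BJ)/6-31G(d). Here the opening carries a 26.3 kcal/mol barrier above the reactant at its lowest located minimum, in electronic energy at B3LYP-D3(BJ)/6-31G(d)//B3LYP-D3(BJ)/def2-SVP in the gas phase. The step as a whole comes to a reaction energy of -1.3 kcal/mol between the reactant and the product, each at its lowest located minimum, in electronic energy at B3LYP-D3(BJ)/6-31G(d)//B3LYP-D3(BJ)/def2-SVP in the gas phase. Set against B3LYP-D3(BJ)/def2-SVP, B3LYP-D3(BJ)/6-31G(d)//B3LYP-D3(BJ)/def2-SVP moves the barrier, counted from the reactant at its lowest located minimum, by 0.1 kcal/mol: the two values count as about the same; both barriers are in electronic energy in the gas phase.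

Removing the dispersion term on that basis set leaves B3LYP/6-31G(d). The ring opening now stands at a 26.8 kcal/mol barrier above the reactant at its lowest located minimum, in electronic energy at B3LYP/6-31G(d)//B3LYP-D3(BJ)/def2-SVP in the gas phase. For reactant to product, the entry is a reaction energy of -2.7 kcal/mol between the reactant and the product, each at its lowest located minimum, in electronic energy at B3LYP/6-31G(d)//B3LYP-D3(BJ)/def2-SVP in the gas phase. Set against B3LYP-D3(BJ)/def2-SVP, B3LYP/6-31G(d)//B3LYP-D3(BJ)/def2-SVP moves the barrier, counted from the reactant at its lowest located minimum, by 0.4 kcal/mol: the two values count as about the same; both barriers are in electronic energy in the gas phase.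

Now functional and basis set change in one go, starting with PBE0-D3(BJ)/def2-TZVP. The opening comes out with a 27.9 kcal/mol barrier above the reactant at its lowest located minimum, in electronic energy at PBE0-D3(BJ)/def2-TZVP//B3LYP-D3(BJ)/def2-SVP in the gas phase. The full step has a reaction energy of -0.2 kcal/mol between the reactant and the product, each at its lowest located minimum, in electronic energy at PBE0-D3(BJ)/def2-TZVP//B3LYP-D3(BJ)/def2-SVP in the gas phase. Set against B3LYP-D3(BJ)/def2-SVP, PBE0-D3(BJ)/def2-TZVP//B3LYP-D3(BJ)/def2-SVP raises the barrier, counted from the reactant at its lowest located minimum, by 1.5 kcal/mol; both barriers are in electronic energy in the gas phase.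

The same kind of change comes next. Breaking C2-C9 on this route costs a 29.3 kcal/mol barrier above the reactant at its lowest located minimum, in electronic energy at M06-2X/def2-TZVP//B3LYP-D3(BJ)/def2-SVP in the gas phase. Reactant and product are separated by a reaction energy of -2.2 kcal/mol between the reactant and the product, each at its lowest located minimum, in electronic energy at M06-2X/def2-TZVP//B3LYP-D3(BJ)/def2-SVP in the gas phase. Set against B3LYP-D3(BJ)/def2-SVP, M06-2X/def2-TZVP//B3LYP-D3(BJ)/def2-SVP raises the barrier, counted from the reactant at its lowest located minimum, by 2.9 kcal/mol; both barriers are in electronic energy in the gas phase.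

The final entry is ωB97X-D/def2-SVP, which keeps the basis set of the geometry's level and changes the functional. The opening has a 31.8 kcal/mol barrier above the reactant at its lowest located minimum, in electronic energy at ωB97X-D/def2-SVP//B3LYP-D3(BJ)/def2-SVP in the gas phase. The full step comes with a reaction energy of 1.9 kcal/mol between the reactant and the product, each at its lowest located minimum, in electronic energy at ωB97X-D/def2-SVP//B3LYP-D3(BJ)/def2-SVP in the gas phase. Set against B3LYP-D3(BJ)/def2-SVP, ωB97X-D/def2-SVP//B3LYP-D3(BJ)/def2-SVP raises the barrier, counted from the reactant at its lowest located minimum, by 5.4 kcal/mol; both barriers are in electronic energy in the gas phase.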